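`CC(=O)O[C@:4]1(C)[CH2:1][CH:7]=[N:5]1`

Same in both reactions: a four-membered ring of C4, C1, C7 and N5, with a methyl group on C4, two hydrogens on C1, one hydrogen on C7, and a double bond between C7 and N5. Here are the two reactions as drawn, acetoxy member first: `CC(=O)O[C@:4]1(C)[CH2:1][CH:7]=[N:5]1>>CC(=O)O/[C:4](C)=[N:5]/[CH:7]=[CH2:1]`, then the 4-fluorophenyl member: `C[C@:4]1(c2ccc(F)cc2)[CH2:1][CH:7]=[N:5]1>>C/[C:4](c1ccc(F)cc1)=[N:5]\[CH:7]=[CH2:1]`.

Reading the drawings: C1-C4 breaks, and that is the one bond lost in each reaction. No new sigma bond appears anywhere. The ring opens to a chain that runs C1, C7, N5, C4. Along that chain, C1-C7 rises to a double bond, N5-C4 rises to a double bond, and C7-N5 drops to a single bond. The methyl group and the second group stay on C4 throughout.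

That second group is the one change. In one member it is acetoxy, tied to C4 through an oxygen. In the other it is 4-fluorophenyl, tied to C4 through a ring carbon. Its position matters for the questions: it sits directly on C4, a reacting atom that loses a bond to C1 and gains double-bond character toward N5.

Open questions for these notes. What does swapping the group do to the barrier? Is C1-C4 stretched to a different extent at the two saddle points? Where does each step end?

What follows is electronic energy at ωB97M-V/def2-TZVP on geometries from B3LYP-D3(BJ)/def2-SVP in the gas phase, with each barrier counted from the reactant at its lowest located minimum, wherever nothing else is named. Barrier next. Computed for this pair, going from the acetoxy member to the 4-fluorophenyl member raises the barrier in electronic energy above the reactant at its lowest located minimum at ωB97M-V/def2-TZVP//B3LYP-D3(BJ)/def2-SVP in the gas phase by 1.6 kcal/mol, from 33.3 kcal/mol to 34.9 kcal/mol.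

Now the two transition states, side by side. Bond orders are Wiberg bond orders in the IAO basis, at B3LYP-D3(BJ)/def2-SVP. The bond to look at is C1-C4, the breaking bond, with the varied group on its C4 end. How long is it at each saddle point, and how much of its change in bond order has it made? The two members are about the same in the C1-C4 distance and the share of its change in bond order that C1-C4 has made, all at the transition state. As for the place of each saddle point on the path, the transition state is central in both members.

On to the end of each step, the open-chain product. In the calculation, the acetoxy member comes to a reaction energy for the acetoxy member of -4.7 kcal/mol in electronic energy between the reactant and the product, each at its lowest located minimum at ωB97M-V/def2-TZVP//B3LYP-D3(BJ)/def2-SVP in the gas phase. The 4-fluorophenyl member shows a reaction energy for the 4-fluorophenyl member of -5.7 kcal/mol in electronic energy between the reactant and the product, each at its lowest located minimum at ωB97M-V/def2-TZVP//B3LYP-D3(BJ)/def2-SVP in the gas phase.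

Last, a second look at the barriers of the pair: the barrier in electronic energy above the reactant at its lowest located minimum at B3LYP-D3(BJ)/def2-SVP in the gas phase for the acetoxy member, 28.8 kcal/mol, is lower than that for the 4-fluorophenyl member, 30.1 kcal/mol.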